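`Fc1cc(F)cc([C@H:3]([O:2][CH:8]=[CH2:1])[CH:4]=[CH2:5])c1`

Look at the ring of atoms in which the bonds change: C1, C8, O2, C3, C4 and C5. Follow them in the labelled reactant `Fc1cc(F)cc([C@H:3]([O:2][CH:8]=[CH2:1])[CH:4]=[CH2:5])c1`. You see a vinyl group, C1 and C8, bound through O2 to the carbon C3, and C3 also carries a second vinyl group, C4 and C5, and the difluorophenyl ring. The chain runs from C1 to C5 with open ends.

What has to happen to reach `Fc1cc(F)cc(/[CH:3]=[CH:4]/[CH2:5][CH2:1][CH:8]=[O:2])c1`? The ends join: C1-C5 forms. At the other side of the chain O2-C3 breaks. Then the double bonds move over. C8-O2 rises to a double bond and gives the aldehyde group, and C3-C4 rises to a double bond next to the aryl ring. C1-C8 drops to a single bond, and C4-C5 drops to a single bond as well. One bond forms, one breaks, and nothing leaves the molecule.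

What does the saddle point look like? In the optimised structure the reacting atoms form a ring of six atoms, in the boat shape.

Now you need an energy, and an energy needs a convention. Here the level is B3LYP-D3(BJ)/def2-SVP in the gas phase and the energies are given in electronic energy, unless something else is named; a barrier is counted from the reactant at its lowest located minimum. How high is the climb from the reactant? The calculation finds a 27.7 kcal/mol barrier in electronic energy above the reactant at its lowest located minimum at B3LYP-D3(BJ)/def2-SVP in the gas phase. And where does the aldehyde lie? The same treatment yields a reaction energy in electronic energy between the separate, relaxed molecules of the two sides at B3LYP-D3(BJ)/def2-SVP in the gas phase that comes to -22.0 kcal/mol.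

What do the other levels give, as single points on these optimised structures? Take the change of basis set to begin with. You then read a 25.8 kcal/mol barrier in electronic energy above the reactant at its lowest located minimum at B3LYP-D3(BJ)/def2-TZVP//B3LYP-D3(BJ)/def2-SVP in the gas phase. Against the level of the geometries, in electronic energy in the gas phase, the change from B3LYP-D3(BJ)/def2-SVP to B3LYP-D3(BJ)/def2-TZVP//B3LYP-D3(BJ)/def2-SVP lowers the barrier, counted from the reactant at its lowest located minimum, by 1.9 kcal/mol. For the two sides of the equation this level has a reaction energy in electronic energy between the separate, relaxed molecules of the two sides at B3LYP-D3(BJ)/def2-TZVP//B3LYP-D3(BJ)/def2-SVP in the gas phase that comes to -21.2 kcal/mol.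

Next comes the change of functional, back in the basis set of the geometries. The result is a 36.8 kcal/mol barrier in electronic energy above the reactant at its lowest located minimum at ωB97X-D/def2-SVP//B3LYP-D3(BJ)/def2-SVP in the gas phase. Beside it stands a reaction energy in electronic energy between the separate, relaxed molecules of the two sides at ωB97X-D/def2-SVP//B3LYP-D3(BJ)/def2-SVP in the gas phase that comes to -22.4 kcal/mol. How large is the shift this time? Here, in electronic energy in the gas phase, the change from B3LYP-D3(BJ)/def2-SVP to ωB97X-D/def2-SVP//B3LYP-D3(BJ)/def2-SVP raises the barrier, counted from the reactant at its lowest located minimum, by 9.1 kcal/mol. Outside that comparison, ωB97M-V/def2-TZVP, which benchmarks usually find more accurate, gives this step a barrier of 35.9 kcal/mol on the same geometries.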